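In `C/[N:8]=[C:9](\C)[O:3][c:5]1ccc(C2CC2)cc1>>C[N:8]([C:9](C)=[O:3])[c:5]1ccc(C2CC2)cc1`, C5-N8 has to be made and C5-O3 has to be broken.

The step drawn here, read from left to right, is a Chapman rearrangement.

What is the reactant? It is an aryl imidate, `C/[N:8]=[C:9](\C)[O:3][c:5]1ccc(C2CC2)cc1`. C9 carries a methyl group, a double bond to N8 and a single bond to O3. N8 carries a methyl group beside its double bond to C9. O3 links C9 to C5, a carbon of the benzene ring.

What else stands on that ring? The ring has six carbons. Both positions next to C5 carry hydrogen, and the ring carbon para to C5 bears a cyclopropyl group, a three-membered ring of carbons. The bonds of that group are absent from those that change, and so are the bonds to the two methyl groups.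

Which atoms share the changing bonds? In the reactant, C5, O3, C9 and N8 lie in a chain in that sequence, and the new bond joins the two ends of the chain. Every bond to hydrogen stays as drawn.

What happens to the bonds at C9? O3-C9 rises to a double bond. C9-N8 drops to a single bond.

What is new in the product? It is a tertiary amide, `C[C:9](=[O:3])[N:8](C)[c:5]1ccc(C2CC2)cc1`, an isomer of the reactant. N8 now bears three carbons: its methyl group, C9 and the ring carbon C5. C9 bears its methyl group and is a carbonyl carbon, with O3 as the carbonyl oxygen.

Geometries from B3LYP-D3(BJ)/def2-SVP; on them electronic energies in the gas phase, barriers from the reactant at its lowest located minimum. From B3LYP-D3(BJ)/def2-SVP to ωB97M-V/def2-TZVP this step's barrier goes from 41.7 kcal/mol to 42.2 kcal/mol: by +0.5 kcal/mol. The 117 steps of its class computed alike show +0.3 kcal/mol in the median for that change, eight of ten between -0.8 kcal/mol and +1.3 kcal/mol: this step lies inside that span. Between B3LYP-D3(BJ)/def2-SVP and ωB97M-V/def2-TZVP the class's median move is small, +0.3 kcal/mol: on a next step of this class computed alike it is the allowance that counts: 1.1 kcal/mol around the barrier at B3LYP-D3(BJ)/def2-SVP with the median added, as in eight of ten or more of these steps. This step's own sum, 42.0 kcal/mol, misses its barrier at ωB97M-V/def2-TZVP by 0.2 kcal/mol: within the allowance; with nothing added the two barriers lie 0.5 kcal/mol apart; this step is one of the 117 steps counted.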